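Start with what sits around the silicon in the reaction as drawn: `C[SiH:3](C)[O:2]/[CH:5]=[CH:4]\[C:9](c1ccc(Br)cc1)=[O:6]>>C[SiH:3](C)[O:6]/[C:9](c1ccc(Br)cc1)=[CH:4]\[CH:5]=[O:2]`. As drawn, from left to right, this step is a 1,5-shift of a silyl group between the two oxygens of a silyl enol ether of a 1,3-dicarbonyl compound.

What does Si3 carry? Two methyl groups and one hydrogen, and its fourth bond goes to O2. What else is O2 bonded to? To C5, a carbon that bears one hydrogen and is joined by a double bond to C4. C4 bears one hydrogen as well, and its remaining neighbour is C9, drawn on the same side of that double bond as O2. And what is C9? A ketone carbon: it holds O6 by a double bond and carries a phenyl ring. Where is the bromine on that ring? On the carbon opposite the one bonded to C9.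

Now, which bonds change? The O6-Si3 bond forms and the O2-Si3 bond breaks: Si3 passes from O2 to O6. Along the chain between the two oxygens, C5-O2 rises to a double bond, C4-C5 drops to a single bond, C9-C4 rises to a double bond, and O6-C9 drops to a single bond.

What do you have on the right-hand side? The product `C[SiH:3](C)[O:6]/[C:9](=[CH:4]\[CH:5]=[O:2])c1ccc(Br)cc1`. There C5, with its hydrogen, is an aldehyde carbon, and C9 carries the silylated oxygen O6 beside the bromophenyl group.

The structures are the gas-phase ones throughout, and a solvent model is laid on them in single-point calculations; barriers are told in electronic energy, at B3LYP-D3(BJ)/def2-SVP; every barrier is taken from the reactant at its lowest located minimum. The barrier of this step is 7.1 kcal/mol in a conductor-like polarizable continuum model of acetonitrile, 6.8 kcal/mol in the SMD (solvation model based on density) continuum model of acetonitrile; the shift with the change of model is -0.3 kcal/mol. Across the 171 steps counted in this class, eight of ten shifts lie from -0.3 kcal/mol to -0.2 kcal/mol, around a median of -0.2 kcal/mol; this step belongs to those counted and lies at the lower edge of that span. As for a further step of this class, the estimate of the barrier in the SMD model of acetonitrile is the value in the conductor-like model of acetonitrile less 0.2 kcal/mol, in most cases within 0.1 kcal/mol, the span's greatest distance from the median; no error of a continuum model is in that margin, only the spread of the shift. On the present step 7.1 kcal/mol less 0.2 kcal/mol comes out at 6.9 kcal/mol, beside 6.8 kcal/mol computed in the SMD model of acetonitrile, so that 0.1 kcal/mol lies between the two, inside the margin; had nothing been taken off, 0.3 kcal/mol would lie between the two.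

How often such an estimate holds was counted on some computed cases of the class; for further cases it may hold less often.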